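In `C[C:1](/[CH:5]=[N:8]/c1cccc([N+](=O)[O-])c1)=[N+:4]=[N-:2]>>C[c:1]1[cH:5][n:8](-c2cccc([N+](=O)[O-])c2)[n:2][n:4]1`, a methyl group sits on C1, a single hydrogen on C5, and on N8 a phenyl ring that carries a nitro group meta to the attachment point. As drawn, from left to right, this step is a ring closure of an alpha-diazoimine to a 1,2,3-triazole.

The reactant, `C[C:1](/[CH:5]=[N:8]/c1cccc([N+](=O)[O-])c1)=[N+:4]=[N-:2]`, is an open chain with a diazo unit at one end and an imine at the other, linked through C5-C1. C1 is the diazo carbon: it is double-bonded to N4, the central nitrogen, which bears the formal positive charge, and N4 is double-bonded to N2, the terminal nitrogen, which bears the formal negative charge. C5 is the imine carbon, double-bonded to N8. Read along the chain, the atoms run N2, N4, C1, C5, N8, and the two end atoms, N2 and N8, are unbonded in the reactant. The step joins them: N8-N2 forms, a new bond between two nitrogens. In the same step N8-C5 and C1-N4 drop to single bonds and C5-C1 rises to a double bond, with the product drawn in alternating bonds. The product, `C[c:1]1[cH:5][n:8](-c2cccc([N+](=O)[O-])c2)[n:2][n:4]1`, holds these five atoms in a five-membered ring, and none of them bears a formal charge; N2 and N4 carry no substituent. N8 now bears three neighbours: C5, N2 and the nitrophenyl ring.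

The two barriers told here count from the minimum at the reactant end of the path; in this class one molecule passes through the saddle point; all at B3LYP-D3(BJ)/def2-SVP, geometries and harmonic frequencies too, as an ideal gas at 298.15 K and 1 atm. The Gibbs free energy of activation is the electronic barrier plus the changes in zero-point energy and thermal enthalpy, plus the entropy term, which is minus the temperature times the change in entropy. +0.7 kcal/mol: that is the correction of this step, whose barrier is 7.0 kcal/mol in electronic energy and 7.7 kcal/mol in free energy. By itself the entropy term is +1.5 kcal/mol: on one molecule's way to the saddle point, translation and nearly all rotation stay as they were. Four in five of 38 counted steps of the class show a correction from +0.2 kcal/mol to +1.1 kcal/mol, median +0.8 kcal/mol; this step's correction lies inside that range. An estimate for a further step of the class: its electronic barrier and 0.8 kcal/mol on top, give or take 0.6 kcal/mol; at least four counted steps in five bear that out. Here: 7.0 kcal/mol plus 0.8 kcal/mol makes 7.8 kcal/mol, against 7.7 kcal/mol computed: 0.1 kcal/mol apart, inside the margin.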